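Let us draw what the forecaster saw and nothing else: `Brc1ccc([C:4]([CH:3]=[C:9]=[O:6])=[O:7])cc1.CO[C:10]#[CH:8]>>CO[c:10]1[o:7][c:4](-c2ccc(Br)cc2)[cH:3][c:9](=[O:6])[cH:8]1`. As drawn, from left to right, this step is a [4+2] cycloaddition of an alpha-oxoketene with an alkyne to a 4H-pyran-4-one. Partner A is `[O:6]=[C:9]=[CH:3][C:4](=[O:7])c1ccc(Br)cc1`, which bears C3, C4, O6, O7 and C9, and partner B is `[CH:8]#[C:10]OC`, which bears C8 and C10.

The forecaster reasoned that partner A would act as a four-atom unit running from O7 through C4 and C3 to C9. Partner B would supply the remaining two atoms, C8 and C10. The forecaster thought that C9 would be the most electrophilic site of that unit, since O6 and the neighbouring aryl ketone should drain density from it. The forecaster argued that the methoxy group would donate into the triple bond, which should make C8 the nucleophilic end. C8 should then attack C9, and O7 should close onto C10. From this the forecaster expected a short C9-C8 contact and a long O7-C10 distance at the transition state. The forecaster assumed that an activated ketene and an electron-rich alkyne should ease the climb from the complex, and that entropy and lost alkyne conjugation should still exact a price. The forecaster concluded that two long bonds and a ring still open would put the transition state early on the path.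

Before we touch any number, let us mark what the drawing itself demands. O7 is the ketone oxygen on C4. C3 joins C4 to C9, the central carbon of the ketene, and C9 carries O6. On the alkyne, C10 bears the methoxy group and C8 bears the hydrogen. Two bonds form, O7-C10 and C9-C8. The product carries a six-membered ring with one oxygen in it. Within partner A, O7-C4 drops to a single bond, C3-C9 drops to a single bond and C4-C3 rises to a double bond; within partner B, C8-C10 drops from a triple to a double bond.

Now we turn to the calculation and take it one question at a time, beginning with the saddle point. Its optimised structure has C9-C8 measuring 2.11 Å at the transition state. The forecast of 2.15 Å for C9-C8 came out 0.04 Å too long, which counts as a hit. On the oxygen side of the forming ring we find O7-C10 measuring 2.66 Å. For this distance, the forecast of 2.75 Å for O7-C10 came out 0.09 Å too long, which counts as a hit. For scale, the finished ring has C9-C8 measuring 1.46 Å at the product end of the path and O7-C10 measuring 1.35 Å.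

Next we want a measure of how far each bond has come, and for that the bond orders are of Wiberg's kind, in the IAO basis and the charges are IAO charges, at B3LYP-D3(BJ)/def2-SVP. Between the two forming bonds, the bond order of O7-C10 at the transition state, 0.02, is smaller than that of C9-C8, 0.30. Around the rest of the forming ring the saddle point carries a bond order of 1.17 for C4-C3 at the transition state, a bond order of 1.47 for C3-C9 and a bond order of 1.64 for O7-C4. Counted as a share of the whole change, C9-C8 has made 27% of its change in bond order, and O7-C10 has made 2% of its change in bond order. The two forming bonds have made 15% of their change in bond order on average. The blind forecast that the transition state would be early holds: this is an early transition state. Along the reaction coordinate, the path runs in one stage, and along the path C9-C8 changes before O7-C10.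

What happens to the charge at this point? Between the partners, partner B has given up 0.23 e of charge at the transition state, and partner A has taken up 0.23 e of charge at the transition state. At the oxygen end of the forming ring we write down -0.47 e on O7 at the reactant end of the path and -0.50 e on O7 at the transition state. Its carbon counterpart has 0.16 e on C10 at the reactant end of the path and 0.27 e on C10 at the transition state.

The frontier orbitals go on the board next: partner B has the HOMO of partner B at -6.6 eV at B3LYP-D3(BJ)/def2-SVP, and partner A has the LUMO of partner A at -2.1 eV at B3LYP-D3(BJ)/def2-SVP. The gap from the HOMO of partner A to the LUMO of partner B at B3LYP-D3(BJ)/def2-SVP, 8.4 eV, is larger than the gap from the HOMO of partner B to the LUMO of partner A at B3LYP-D3(BJ)/def2-SVP, 4.5 eV.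

That leaves the energies, which we have kept for the end. The level is PBE0-D3(BJ)/def2-SVP//B3LYP-D3(BJ)/def2-SVP in the gas phase and the energies are given in free energy (harmonic, 1 M), unless something else is named; a barrier is counted from the complex of the two partners. Over the whole step the calculation arrives at a reaction energy in free energy (harmonic, 1 M) between the minima at the two ends of the path at PBE0-D3(BJ)/def2-SVP//B3LYP-D3(BJ)/def2-SVP in the gas phase that comes to -65.9 kcal/mol. For the climb itself, keeping the structures of the saddle point and of the minima on both sides as B3LYP-D3(BJ)/def2-SVP gave them, the barrier in free energy (harmonic, 1 M) above the complex of the two partners in the gas phase is 13.1 kcal/mol at B3LYP-D3(BJ)/def2-SVP, 12.8 kcal/mol at B3LYP/6-31G(d), 11.4 kcal/mol at B3LYP-D3(BJ)/6-31G(d), 17.9 kcal/mol at ωB97M-V/def2-TZVP and 12.3 kcal/mol at PBE0-D3(BJ)/def2-SVP. The blind forecast of 16.0 kcal/mol for the barrier in free energy (harmonic, 1 M) above the complex of the two partners at PBE0-D3(BJ)/def2-SVP//B3LYP-D3(BJ)/def2-SVP in the gas phase came out 3.7 kcal/mol too high. On the same geometries the more reliable ωB97M-V/def2-TZVP puts this step's reaction energy about 13 kcal/mol higher than PBE0-D3(BJ)/def2-SVP does, which would make it about -53 kcal/mol in free energy.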